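In `CC(=O)/[CH:7]=[N+:3](/C)[O-:5]` C7 carries an acetyl group and one hydrogen, and a double bond joins it to N3. N3 carries a methyl group and O5; as drawn, N3 has a formal positive charge and O5 a formal negative charge. In `N#C[C:4](C#N)=[CH2:6]` both cyano groups sit on C4, and a double bond joins C4 to C6, a methylene end with two hydrogens and no other group.

Which bonds does the step change? The reaction as drawn is `CC(=O)/[CH:7]=[N+:3](/C)[O-:5].N#C[C:4](C#N)=[CH2:6]>>CC(=O)[C@H:7]1[N:3](C)[O:5][CH2:6][C:4]1(C#N)C#N`. Two bonds form: C7-C4 and O5-C6. C7-N3 drops to a single bond, and C4-C6 drops to a single bond. The formal charges on N3 and O5 are absent from the product as drawn.

Where does each group end up? The product holds a five-membered ring, read round as C7, N3, O5, C6, C4 and back to C7. The acetyl group stays on C7, the methyl group on N3 and both cyano groups on C4, so the carbon with the acetyl group and the carbon with the cyano groups are neighbours in the ring. O5 is now bonded to the methylene carbon C6. C7 keeps its hydrogen and is drawn with a defined configuration.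

What shape does the saddle point have? The reacting atoms C7, N3, O5, C6 and C4 form a ring of five atoms at the saddle point, and in the transition state the acetyl carbonyl group is s-trans to the reacting C7-N3 double bond.

How high is the barrier to this saddle point?

No structure was relaxed in a solvent: each number there rests on single points at the gas-phase geometries and is set against the gas phase; energies are electronic, at B3LYP-D3(BJ)/def2-SVP, the barrier counted from the complex of the two partners; 0.5 kcal/mol or less counts as about the same. The calculation gives the step a barrier of 10.8 kcal/mol in the gas phase. In the conductor-like model acetonitrile lowers the barrier by 2.1 kcal/mol and toluene lowers it by 1.1 kcal/mol. In SMD acetonitrile lowers the barrier by 2.5 kcal/mol and toluene lowers it by 1.0 kcal/mol. The conductor-like model and SMD lie within 0.5 kcal/mol of each other in the barrier, for each solvent.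

The charges are IAO charges. The labelled atoms are C7, N3 and O5 of the reactant with the acetyl group and C4 and C6 of the reactant with the cyano groups, and at them C7-C4 and O5-C6 form while C7-N3 and C4-C6 each drop to a single bond. Signs aside, the labelled atoms bear 0.29 e less charge at the transition state than at the reactant end of the path. Take 100 steps computed alike whose labelled atoms bear over 0.10 e less charge, signs aside, at the transition state: acetonitrile in the conductor-like model lowers the barrier in 31 of them, leaves it about the same in 36 and raises it in 33; this step is among the 31 with the lower barrier; in SMD acetonitrile lowers this step's barrier.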